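Which bonds have to be made and broken in `CC/[N:8]=[C:3](\C)[N:7](COC)[C:5](C)=O>>CC[N:8](/[C:3](C)=[N:7]/COC)[C:5](C)=O`? You have to make C5-N8 and break C5-N7. The step drawn here, read from left to right, is a 1,3-shift of an acyl group between the two nitrogens of an amidine. What do you start from? The reactant `CC/[N:8]=[C:3](\C)[N:7](COC)[C:5](C)=O` has a double bond between C3 and N8, and C3 carries a methyl group and a single bond to N7. N8 carries an ethyl group. N7 holds two groups besides C3: a methoxymethyl group and the acetyl group. Where is C5 in all this? It is the carbonyl carbon of that acetyl group, bonded to its oxygen and to a methyl group. And what is new in the product `CC[N:8]([C:5](C)=O)/[C:3](C)=[N:7]/COC`? N8 now bears the acetyl group through C5-N8, beside its ethyl group, and C3-N8 drops to a single bond. N7-C3 rises to a double bond, and N7, with the acetyl group gone, bears the methoxymethyl group and C3. On geometries from B3LYP-D3(BJ)/def2-SVP throughout: electronic energies in the gas phase, with barriers from the reactant at its lowest located minimum. -0.2 kcal/mol: by so much this step's barrier moves from B3LYP-D3(BJ)/def2-SVP, 31.8 kcal/mol, to B3LYP-D3(BJ)/def2-TZVP, 31.6 kcal/mol. The class's own record, 76 steps computed alike: a median move of +0.2 kcal/mol, eight of ten from -0.5 kcal/mol to +1.0 kcal/mol: this step lies inside that span. In the median the class hardly moves, by +0.2 kcal/mol: what matters is the allowance; take the barrier at B3LYP-D3(BJ)/def2-SVP of a next step computed alike and add the median of its class; the barrier at B3LYP-D3(BJ)/def2-TZVP should lie within 0.8 kcal/mol of that: the sum lay that near in eight of ten or more of the steps counted. Taken as it is, this step's barrier at B3LYP-D3(BJ)/def2-SVP misses the one at B3LYP-D3(BJ)/def2-TZVP by 0.2 kcal/mol; the sum with the median, 32.0 kcal/mol, is 0.4 kcal/mol off, within the allowance; for this one step adding the median widens the miss. This step belongs to the 76 steps counted.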